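`C[C@:2]1(c2cc(F)cc(F)c2)[CH:1]=[CH:3][CH2:8][S:6]1(=O)=O>>C/[C:2](c1cc(F)cc(F)c1)=[CH:1]\[CH:3]=[CH2:8].O=[S:6]=O`

`CC(C)C[C@@:2]1(C)[CH:1]=[CH:3][CH2:8][S:6]1(=O)=O>>CC(C)C/[C:2](C)=[CH:1]/[CH:3]=[CH2:8].O=[S:6]=O`

Taken from left to right as drawn, the one reaction is a cheletropic loss of sulfur dioxide from a 3-sulfolene to a diene and so is the other.

Common to the 3,5-difluorophenyl member and the isobutyl member is the frame of the left-hand side: one molecule with a five-membered ring made up of S6, C2, C1, C3 and C8, in which S6 bears two oxygen atoms, C1 and C3 are joined by a double bond, and C2 bears a methyl group. Each right-hand side holds two separate molecules: sulfur dioxide, which is S6 with its two oxygen atoms, and a diene, an open chain of the four carbons C2, C1, C3 and C8, with C8 as a methylene end. Two bonds break, the same two in both reactions: C2-S6 and C8-S6. C2-C1 rises to a double bond, C3-C8 rises to a double bond, and C1-C3 drops to a single bond. The one group that is changed is the other substituent on C2, beside the methyl group. In the 3,5-difluorophenyl member this is the 3,5-difluorophenyl group, attached through a ring carbon; in the isobutyl member it is the isobutyl group, attached through its methylene carbon. On the left-hand side the group stands on an atom that loses its bond to S6. On the right-hand side it stands on the same atom, C2, at one end of the diene and on the C2-C1 double bond.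

One definition serves both members: right-hand side less left-hand side, taken between the separate, relaxed molecules of the two sides; which member has the lower, that is the more negative, reaction energy is said only for differences above 1.0 kcal/mol; neither the kind of energy nor the medium changes: each number is an electronic reaction energy in the gas phase; structures are not part of the comparison: reactants and products are those optimised at B3LYP-D3(BJ)/def2-SVP for both levels.

Taken at B3LYP/def2-SVP, the reaction energy is -5.2 kcal/mol in the 3,5-difluorophenyl member's case and -1.5 kcal/mol in the isobutyl member's: the 3,5-difluorophenyl member is lower in reaction energy by 3.7 kcal/mol.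

At B3LYP-D3(BJ)/def2-SVP the reaction energy of the 3,5-difluorophenyl member is 5.6 kcal/mol and that of the isobutyl member 9.6 kcal/mol; the two differ by 4.0 kcal/mol, with the 3,5-difluorophenyl member the lower.

Subtracting the 3,5-difluorophenyl member's reaction energy from the isobutyl member's gives the energy of a formal exchange: the isobutyl member's reaction forwards, the 3,5-difluorophenyl member's backwards.

Between B3LYP/def2-SVP and B3LYP-D3(BJ)/def2-SVP the shifts in reaction energy are +10.8 kcal/mol for the 3,5-difluorophenyl member, +11.1 kcal/mol for the isobutyl member; the difference was +3.7 kcal/mol and becomes +4.0 kcal/mol: a change of 0.3 kcal/mol.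

Within the class (397 counted pairs from 293 reactions), a reaction energy shifts by 7.8 kcal/mol in the median, a difference by 0.3 kcal/mol (sizes only); eight in ten differences change by 0.9 kcal/mol at most; of 300 pairs with a lower member at B3LYP/def2-SVP, that member is still the lower at B3LYP-D3(BJ)/def2-SVP in 284, the other one in none, and the call is too close in 16; this pair was itself counted.

For a pair of the class that was not counted, carry the difference at B3LYP/def2-SVP over unchanged; eight times out of ten the difference at B3LYP-D3(BJ)/def2-SVP lies within 0.9 kcal/mol of that; of the 300 ranked pairs the ranking survives in 284; single reaction energies are shifted at least twice as much, 7.8 kcal/mol against 0.3 kcal/mol in the median; the accuracy of either level is not what these counts test.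

For this pair the rule is off by 0.3 kcal/mol, a miss within the 0.9 kcal/mol that covers eight pairs in ten; and the 3,5-difluorophenyl member keeps the lower reaction energy from B3LYP/def2-SVP to B3LYP-D3(BJ)/def2-SVP.

How often such an estimate holds was counted on some computed cases of the class; for further cases it may hold less often.

B3LYP-D3(BJ)/def2-SVP puts the reaction energies too low: on the same geometries ωB97M-V/def2-TZVP gives +13.6 kcal/mol for the 3,5-difluorophenyl member and +15.9 kcal/mol for the isobutyl member.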